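The reaction `C1CC[CH:2]=[N+:4]([O-:8])C1.CC[C:7]#[C:3]C>>CC[C:7]1=[C:3](C)[C@@H:2]2CCCC[N:4]2[O:8]1` places a methyl group on C3 and an ethyl group on C7, the two carbons of the triple bond of the open-chain alkyne. The other partner is a cyclic nitrone, with a six-membered ring of five carbons and one nitrogen. In this ring C2 is double-bonded to N4, which carries a formal positive charge and bears O8 with a formal negative charge. C2 bears one hydrogen, and a chain of four methylene groups links C2 back to N4. Neither alkyne carbon bears a hydrogen. The two partners join at two places: C2-C3 forms between the nitrone carbon and the methyl-bearing alkyne carbon, and O8-C7 forms between the nitrone oxygen and the ethyl-bearing alkyne carbon. In the same step C2-N4 drops to a single bond, and C3-C7 changes from a triple to a double bond. The new five-membered ring of the product runs through C2, C3, C7, O8 and N4, with C2 and N4 standing in both rings. C2 is now a stereocentre with four different neighbours, and N4 and O8 carry no formal charge.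

The numbers of 57 reactions of our own computing, each, as drawn, a 1,3-dipolar cycloaddition of a nitrone to an alkyne, stand together on a card (a summary in numbers, counted over reactions of one class) of this reaction's class; without exception they pair a nitrone with a disubstituted alkyne. A barrier counts from the separated molecules; all energies are electronic, at ωB97M-V/def2-TZVP//B3LYP-D3(BJ)/def2-SVP in the gas phase. From 6.5 kcal/mol to 14.5 kcal/mol run the middle eight tenths of the card's barriers; the median of all is 12.0 kcal/mol. With each member left out in turn, the median of the others misses its barrier by 2.3 kcal/mol on the mean and comes within two kcal/mol for 61% of them. The estimate for this reaction is 11.9 kcal/mol: the median of the members beside it. For this reaction the calculation gives a barrier of 12.0 kcal/mol. Held against the range that eight in ten of the card's barriers fill, this barrier lies inside it. The estimate stands 0.1 kcal/mol too low, which is smaller than the 2.3 kcal/mol that the card errs by on the mean. At the saddle point, eight of ten of the card's reactions show C2-C3 at 2.07 Å to 2.28 Å; estimate 2.20 Å, calculation 2.23 Å; eight of ten of the card's reactions show O8-C7 at 2.02 Å to 2.32 Å; estimate 2.12 Å, calculation 2.12 Å.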